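A sceptic begins with what the drawing can vouch for: `O=C(O)/[CH:7]=[CH:9]/c1ccncc1-c1ccc2cc[nH]c2c1.C1[CH:3]=[CH:1][CH:8]=[CH:2]1.FC(F)(F)c1cc(NC(=S)NC2CCCCC2)cc(C(F)(F)F)c1>>O=C(O)[C@@H:7]1[C@@H:9](c2ccncc2-c2ccc3cc[nH]c3c2)[C@H:3]2C[C@@H:2]1[CH:8]=[CH:1]2.FC(F)(F)c1cc(NC(=S)NC2CCCCC2)cc(C(F)(F)F)c1`. In the substrate, C7 bears a carboxylic acid group and C9 bears a pyridine ring. That ring carries an indole unit on the ring carbon next to the one joined to C9. In the cyclopentadiene, C3 and C2 are both bonded to the methylene carbon of the ring, and C1 and C8 lie between them. The aryl cyclohexyl thiourea, with its two trifluoromethyl groups, is drawn alike on both sides of the arrow.

Read left to right, the step is a Diels-Alder reaction of an unsaturated carbonyl compound with a thiourea beside it.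

What has to change, going by the structures? C9-C3 forms, joining the carbon that bears the pyridine ring to the cyclopentadiene. C7-C2 forms, joining the carbon that bears the acid group to the other end of the diene unit. C7-C9 becomes single, as do C3-C1 and C8-C2, and C1-C8 becomes a double bond.

That much is bookkeeping, and the open questions begin here. C7 and C9 carry different groups, so do the new bonds match at the saddle point? How much double-bond character remains there? What does the step cost, and what does it return? The drawing answers none of these, so each needs a number.

Take the new bonds. Are they equal in length? C7-C2 at the transition state, 2.22 Å, is longer than C9-C3, 2.18 Å. What do the same bonds measure in the product? The optimised structure shows C9-C3 of length 1.56 Å at the path's end and C7-C2 measuring 1.57 Å in the path's last minimum.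

Distances alone leave open how much bonding sits in those contacts, so a second measure is needed. Here the Wiberg bond orders come from GFN2-xTB. The saddle point shows a bond order of 0.35 for C9-C3 in the transition structure and a bond order of 0.28 for C7-C2. The bonds drawn double in the reactants come next: a bond order of 1.42 for C7-C9, a bond order of 1.45 for C3-C1 and a bond order of 1.46 for C8-C2. The bond drawn single in the diene unit has a bond order of 1.41 for C1-C8.

Geometry puts no price on any of this, so the energies must be asked for separately. Where do they come from?

Coordinates and energies are those of the neural network potential OrbMol v2. The potential imitates ωB97M-V/def2-TZVPD. A small network taught on related steps at the potential's target DFT level corrected both geometries and energies. Gas-phase electronic energy is meant, counted from the minimum at the start of the path; in that minimum the molecules form one complex.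

How high is the step? The calculation gives a 23.8 kcal/mol barrier. And what separates the two sides? Against that barrier stands a reaction energy of -22.5 kcal/mol between the path's two minima, the products staying together as one complex. The start is one located arrangement of the partners, in one conformer, which need not be the lowest. The drawing leaves out a hydrogen bond from a hydrogen on nitrogen of the aryl cyclohexyl thiourea to a carbonyl oxygen, present at all three points. A hydrogen bond that is not drawn joins another hydrogen on nitrogen of the aryl cyclohexyl thiourea to a carbonyl oxygen at the start and at the end. The carbonyl group on the alkene lies under the diene (endo), and the other approach is not told here.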